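The bonds to be made and broken are read off the reaction `C[C@:7]1(F)[CH:4]=[CH:2][CH2:8]1>>C/[C:7](F)=[CH:4]\[CH:2]=[CH2:8]`. One single bond has to break, C7-C8, the ring bond between the two saturated carbons of the reactant. No atom takes on a new neighbour, so no new bond forms anywhere in the step. Everything else is a matter of bond order among the same four carbons. C7-C4 rises to a double bond. C2-C8 rises to a double bond. C4-C2 drops to a single bond. All four ring bonds are therefore involved, and the two ring carbons joined by the broken bond become the two ends of a chain.

The reactant `C[C@:7]1(F)[CH:4]=[CH:2][CH2:8]1` is a cyclobutene, a ring of four carbons with its one double bond between C4 and C2. C7 carries a methyl group and a fluorine, C8 is a methylene group, and C4 and C2 carry one hydrogen each. C7 is a stereocentre in the reactant and an alkene carbon in the product. The product `[CH2:8]=[CH:2]/[CH:4]=[C:7](\C)F` is an open-chain diene, with four carbons in a row from C7 through C4 and C2 to C8. Its two double bonds are C7-C4 and C2-C8, joined by the single bond C4-C2. C8 ends the chain as a terminal methylene group, and C7 ends it at the other side with the methyl group and the fluorine still attached. Across C7-C4 the structure as drawn places the methyl group on the same side as C2 and the fluorine on the opposite side. No hydrogen changes its carbon. The whole change is a ring opening of one molecule into one molecule, with nothing added and nothing lost. What remains to ask is how high the saddle point between these two structures stands.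

Energies are electronic, at B3LYP-D3(BJ)/def2-SVP; the barrier is counted from the minimum at the reactant end of the path; each number in a solvent rests on single points at the gas-phase geometries and is set against the gas phase; 0.5 kcal/mol or less counts as about the same. The calculation finds for this ring opening a barrier of 31.7 kcal/mol in the gas phase. Acetonitrile raises the barrier by 0.8 kcal/mol in the conductor-like model and raises it by 1.4 kcal/mol in SMD. Toluene raises the barrier by 0.5 kcal/mol in the conductor-like model and raises it by 1.0 kcal/mol in SMD: the first counts as about the same as in the gas phase. Acetonitrile and toluene leave the barrier about where the other does, 0.3 kcal/mol apart, both in the conductor-like model. The charges are IAO charges. The labelled atoms are the four ring carbons of the reactant as drawn, C7, C4, C2 and C8, and the bonds that change at them are C7-C8, C7-C4, C4-C2 and C2-C8. The labelled atoms bear about as much charge, whatever its sign, at the transition state as at the reactant end of the path. Take 100 steps computed alike whose labelled atoms bear about as much charge, signs aside, at the transition state: acetonitrile in the conductor-like model lowers the barrier in 48 of them, leaves it about the same in 35 and raises it in 17; this step is among the 17 with the higher barrier; in SMD acetonitrile raises this step's barrier.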